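`O=[S@:9](c1ncco1)[O:5][CH2:8][C:7]#[CH:1]`

Sulfur S9 in the reactant `O=[S@:9](c1ncco1)[O:5][CH2:8][C:7]#[CH:1]` bears three groups as drawn: an oxo oxygen, an oxazole ring bound through the carbon between its nitrogen and its oxygen, and O5, the oxygen of a propargyl chain. On the other side stands `O=[S@@:9](c1ncco1)([CH:1]=[C:7]=[CH2:8])=[O:5]`. The step drawn here, read from left to right, is a [2,3] rearrangement of a propargyl sulfinate to an allenyl sulfone. The chain on O5 runs from the methylene carbon C8, which carries two hydrogens, to the alkyne carbon C7, which carries none, and on to C1, the alkyne end, which carries one hydrogen. In the product, S9 bears two oxo oxygens, the oxazole ring and C1. The three carbons there form an allene, with one hydrogen on C1, none on C7, and two on the methylene end C8. C1-S9 is the new bond on the product side, joining the alkyne end of the reactant's chain to sulfur. C8-O5 breaks, and C8 is bonded to no oxygen in the product. O5 is singly bonded to S9 in the reactant, and O5-S9 rises to a double bond. C7-C8, single in the reactant, rises to a double bond. C1-C7, triple in the reactant, is double in the product. A reaction energy is the difference between the reactant and the product, each at its lowest located minimum; both levels are run on one set of geometries, from B3LYP-D3(BJ)/def2-SVP; the comparison is of electronic energies in the gas phase. The reaction energy of this step is 1.1 kcal/mol at B3LYP/def2-SVP, -0.5 kcal/mol at B3LYP-D3(BJ)/def2-SVP: a shift of -1.6 kcal/mol; so the reaction energy changes sign with the level. Within the class, over 78 counted steps, the same change of level shifts the reaction energy by -2.6 kcal/mol in the median, by -4.3 kcal/mol to -0.1 kcal/mol in eight of ten; among those counted, this step lies inside that span. For a further step of this class, the reaction energy at B3LYP-D3(BJ)/def2-SVP is estimated as the one at B3LYP/def2-SVP less 2.6 kcal/mol; the margin is 2.5 kcal/mol, as far as that span reaches from the median; the margin is on the shift between the two levels alone, not on how accurate either level is. Applied to this step, the rule turns 1.1 kcal/mol into -1.5 kcal/mol (less 2.6 kcal/mol), against -0.5 kcal/mol at B3LYP-D3(BJ)/def2-SVP, a gap of 1.0 kcal/mol, inside the margin. A basis as small as def2-SVP describes oxidised sulfur poorly. For steps of this kind the more reliable ωB97M-V/def2-TZVP puts the reaction energy about 12 kcal/mol lower than B3LYP-D3(BJ)/def2-SVP does, which would make it about -12 kcal/mol for this step.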